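`CC1(N)N[C:9](C)(C)[C:6]1(C)[OH:3]`

On C9 sit two methyl groups and the ring nitrogen, and on C6 sit a methyl group and the hydroxyl oxygen O3, which carries H3, in the step `CC1(N)N[C:9](C)(C)[C:6]1(C)[OH:3]>>CC(N)(N[CH:9](C)C)[C:6](C)=[O:3]`. What is called its class here: steps of two public data sets, computed anew, whose bonds form, break and change in order between the same elements and in the same pattern as this one's.

The reactant, `C[C:9]1(C)NC(C)(N)[C:6]1(C)[OH:3]`, is an azetidine: a saturated four-membered ring of one nitrogen and three carbons. C9 and C6 are directly bonded neighbours in that ring. Neither C9 nor C6 bears a hydrogen as drawn. Going round the ring from C6, away from C9, one meets an unlabelled carbon that bears a methyl group and an amino group. This carbon is bonded to the ring nitrogen, which carries one hydrogen and is bonded in turn to C9. Next to C6, then, stands a carbon with two nitrogens on it, and next to C9 stands the ring nitrogen. Neither reactant nor product carries a formal charge, and the two are isomers.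

The C9-C6 bond breaks, so the ring opens between these two carbons. The O3-H3 bond breaks and the C9-H3 bond forms, which carries H3 from oxygen to carbon. C6-O3 rises to a double bond. The reacting atoms C6, O3, H3 and C9 form a ring of four atoms at the saddle point.

The product, `C[C:6](=[O:3])C(C)(N)N[CH:9](C)C`, is an open chain with a new ketone group at C6 and O3, attached to the unlabelled carbon, and a new isopropyl group on the nitrogen, in which C9 bears the former H3.

Barriers from the minimum at the reactant end of the path, in electronic energy, in the gas phase, on geometries optimised at B3LYP-D3(BJ)/def2-SVP. Between M06-2X/def2-TZVP and ωB97M-V/def2-TZVP this step's barrier moves by +0.1 kcal/mol: from 74.6 kcal/mol to 74.7 kcal/mol. Of its class 194 steps are computed alike: for them that move has a median of -0.3 kcal/mol, and eight of ten lie between -1.2 kcal/mol and 0.0 kcal/mol: this step lies over the upper end of that span. The class's median move, -0.3 kcal/mol, is small: what counts on a next step of this class computed alike is the allowance: the barrier at M06-2X/def2-TZVP with the median added came within 0.9 kcal/mol of the barrier at ωB97M-V/def2-TZVP in eight of ten or more of these steps. On this step itself 74.6 kcal/mol with the median added gives 74.3 kcal/mol, 0.4 kcal/mol from the 74.7 kcal/mol at ωB97M-V/def2-TZVP: within that allowance; that allowance is the span's longer side: a step can lie beyond the nearer end of the span and within the allowance; with nothing added the two barriers lie 0.1 kcal/mol apart; this step is itself among the 194 steps counted.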